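`CO[C:4]1=[CH:3][C@@H:8](F)[C:5]1=O`

A methoxy group on C4, a fluorine atom on C8 and a carbonyl oxygen on C5 are the groups that stand at the reacting atoms of `CO[C:4]1=[CH:3][C@@H:8](F)[C:5]1=O>>CO[C:4](/[CH:3]=[CH:8]/F)=[C:5]=O`. As drawn, from left to right, this step is an electrocyclic ring opening of a cyclobutenone to a vinylketene. The reactant `CO[C:4]1=[CH:3][C@@H:8](F)[C:5]1=O` has a ring of four carbon atoms: C4, C3, C8 and C5. C4 and C3 share the one carbon-carbon double bond of this ring. C4 carries the methoxy group through its oxygen, and C3 carries one hydrogen. C8 is a saturated stereocentre that bears the fluorine atom and one hydrogen, and it is bonded to C3 on one side and to C5 on the other. C5 is the carbonyl carbon, held by single bonds to C4 and C8 and by a double bond to its oxygen. The fluorine-bearing carbon and the methoxy-bearing carbon are thus both attached to the carbonyl carbon, with C3 bridging them on the far side of the ring. In this step C5-C8 breaks, and the ring is open. C5-C4 rises to a double bond. C3-C8 rises to a double bond. C4-C3 drops to a single bond. The carbon-oxygen double bond at C5 and the methoxy group are drawn alike on both sides. The product `CO[C:4](=[C:5]=O)/[CH:3]=[CH:8]/F` is an open chain: C5 now stands between two double bonds, one to C4 and one to oxygen, as the central carbon of the ketene, and C8 is an alkene carbon bearing fluorine and hydrogen, drawn with fluorine and C4 on opposite sides of the new double bond. On geometries from B3LYP-D3(BJ)/def2-SVP throughout: electronic energies in the gas phase, with barriers from the reactant at its lowest located minimum. Between M06-2X/def2-TZVP and ωB97M-V/def2-TZVP this step's barrier moves by +0.5 kcal/mol: from 31.8 kcal/mol to 32.3 kcal/mol. In its class, 578 steps computed alike, the same change comes to +0.8 kcal/mol in the median and to between +0.4 kcal/mol and +1.2 kcal/mol in eight of ten: this step lies inside that span. A next step of this class computed alike: its barrier at M06-2X/def2-TZVP plus the class's median, give or take 0.4 kcal/mol, is what to expect at ωB97M-V/def2-TZVP: it held in eight of ten or more of these steps. For this step too the sum came within the allowance: 32.6 kcal/mol, 0.3 kcal/mol from its barrier at ωB97M-V/def2-TZVP.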